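Look at what sits on the reacting atoms in `[BH3-:1][NH3+:5]` and `C/[N:9]=[CH:6]/c1cc(F)cc(F)c1`. B1 carries H1, N5 carries H5, and B1 and N5 are bonded to each other. In the other molecule, N9 bears a methyl group and is double-bonded to C6, and C6 bears a phenyl ring with two fluorine atoms. What must change? H1-C6 and H5-N9 form, B1-H1 and H5-N5 break, and C6-N9 drops to a single bond.

What would you expect from that? From the structures one would expect both hydrogens to move in one cyclic, concerted transfer. The forecaster reasoned that H1 should carry negative character and H5 positive character. It thought the fluorinated ring should ease the arrival of H1 at C6. It thought the methyl group should help N9 take up H5. The forecaster expected no strongly charged intermediate on a cyclic path, and it judged the barrier from that. For the whole step, the forecaster judged that removing both hydrogens from the boron-nitrogen molecule should be cheap, and that adding them across the carbon-nitrogen double bond should release energy.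

So how high is the barrier? Energies are given in electronic energy at ωB97M-V/def2-TZVP//B3LYP-D3(BJ)/def2-SVP in the gas phase, unless something else is named, and a barrier is counted from the separated molecules. For this saddle point the calculation gives a barrier of 14.0 kcal/mol in electronic energy above the separated molecules at ωB97M-V/def2-TZVP//B3LYP-D3(BJ)/def2-SVP in the gas phase. The blind forecast of 24.0 kcal/mol for the barrier in electronic energy above the separated molecules at ωB97M-V/def2-TZVP//B3LYP-D3(BJ)/def2-SVP in the gas phase came out 10.0 kcal/mol too high.

Now the whole step. Between its two sides the calculation finds a reaction energy of -26.2 kcal/mol in electronic energy between the separate, relaxed molecules of the two sides at ωB97M-V/def2-TZVP//B3LYP-D3(BJ)/def2-SVP in the gas phase. The blind forecast of -18.0 kcal/mol for the reaction energy in electronic energy between the separate, relaxed molecules of the two sides at ωB97M-V/def2-TZVP//B3LYP-D3(BJ)/def2-SVP in the gas phase came out 8.2 kcal/mol too high.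

What happens when you keep the geometries and change only the level of theory? The barrier in electronic energy above the separated molecules in the gas phase, always with the saddle point and the minima on both sides as optimised at B3LYP-D3(BJ)/def2-SVP, comes to 6.9 kcal/mol at B3LYP-D3(BJ)/def2-SVP, 11.3 kcal/mol at M06-2X/6-311+G(d,p), 12.8 kcal/mol at ωB97X-D/def2-TZVP and 14.0 kcal/mol at ωB97M-V/def2-TZVP. How far does each of two of these levels move the barrier? Set against B3LYP-D3(BJ)/def2-SVP, M06-2X/6-311+G(d,p)//B3LYP-D3(BJ)/def2-SVP raises the barrier, counted from the separated molecules, by 4.3 kcal/mol, both in electronic energy in the gas phase. In the same way, set against B3LYP-D3(BJ)/def2-SVP, ωB97X-D/def2-TZVP//B3LYP-D3(BJ)/def2-SVP raises the barrier, counted from the separated molecules, by 5.9 kcal/mol, both in electronic energy in the gas phase.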